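In the drawing `C=[C:2]1[O:7][C:5](=O)[C@:3]1(C)C(F)F>>C=[C:2]=[O:7].C[C:3](C(F)F)=[C:5]=O`, C3 carries a methyl group and a difluoromethyl group and has no hydrogen on it, and it is the one stereocentre of the starting molecule. Next to it in the ring stand C5, the carbonyl carbon, and C2, which holds a methylene end through a double bond outside the ring. The starting molecule is a cyclic ester with a four-membered ring. Its ring oxygen, O7, is bonded on one side to C5 and on the other to C2, an alkene carbon. One molecule goes in and two separate molecules come out, each of them a ketene. The ring opens at two opposite sides: C3-C2 breaks and C5-O7 breaks. C3-C5 rises to a double bond, and O7-C2 rises to a double bond. One product is ketene itself, in which C2 now bears double bonds to its methylene carbon and to O7. In the other product, C5 now bears double bonds to its oxygen and to C3.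

For this reaction's class there is a card (a summary in numbers, counted over reactions of one class), made from 54 reactions that we computed ourselves; as drawn, each is a [2+2] cycloreversion of a 4-alkylidene beta-lactone to two ketenes; all of them start from a beta-lactone with no group at position 3 and an exocyclic double bond at position 4 whose outer carbon bears either one group or methyl and a second group, a 4-isopropylidene beta-lactone with one group at position 3, or a 4-methylene beta-lactone with methyl and a second group at position 3. All energies here are electronic, at ωB97M-V/def2-TZVP//B3LYP-D3(BJ)/def2-SVP in the gas phase, and a barrier is measured from the minimum at the reactant end of the path. Eight of ten barriers of the card lie between 45.1 kcal/mol and 54.1 kcal/mol; the median is 49.7 kcal/mol. With each member left out in turn, the median of the others misses its barrier by 2.6 kcal/mol on the mean and comes within two kcal/mol for 52% of them. Without this reaction in the count the card's median, its estimate, is 49.7 kcal/mol. Computed for this reaction itself, the barrier is 49.6 kcal/mol. Of the card's barriers eight in ten fill a range, and this one lies inside it. The estimate missed by 0.1 kcal/mol, too high; that is smaller than the card's mean error of 2.6 kcal/mol. At the saddle point, C3-C2 measures 1.61 Å to 1.77 Å in eight of ten of the card's reactions, 1.65 Å by the card's estimate and 1.71 Å in the calculation; C5-O7 measures 2.32 Å to 2.46 Å in eight of ten of the card's reactions, 2.42 Å by the card's estimate and 2.41 Å in the calculation.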